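`CNC(=O)[C@H:3]([CH:1]=[CH2:6])[O:4][C:7](OC)=[CH2:5]`

A: Two bonds have to be made and broken: C5-C6 forms and O4-C3 breaks. Around them, C7-O4 rises to a double bond and C3-C1 rises to a double bond. C5-C7 drops to a single bond and C1-C6 drops to a single bond.

B: In what kind of ring?

A: The reacting atoms C1, C3, O4, C7, C5 and C6 form a ring of six atoms at the transition state. Take the methylcarbamoyl member as the drawn case: `CNC(=O)[C@H:3]([CH:1]=[CH2:6])[O:4][C:7](OC)=[CH2:5]>>CNC(=O)/[CH:3]=[CH:1]/[CH2:6][CH2:5][C:7](OC)=[O:4]`.

B: And what changes from member to member?

A: One group, the one on C3, the carbon that gives up O4. The five reactants are the methylcarbamoyl member `C=C[C@H](OC(=C)OC)C(=O)NC`, the propanoyl member `C=C[C@H](OC(=C)OC)C(=O)CC`, the cyclopropyl member `C=C[C@@H](OC(=C)OC)C1CC1`, the difluoromethyl member `C=C[C@@H](OC(=C)OC)C(F)F` and the acetyl member `C=C[C@@H](OC(=C)OC)C(C)=O`.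

B: How do they group as drawn?

A: The methylcarbamoyl, propanoyl and acetyl groups each join C3 through a carbonyl carbon. The cyclopropyl group joins it through a carbon of a three-membered ring, and the difluoromethyl group through a carbon that bears two fluorines. In every product the group stands on C3, at one end of the new double bond to C1.

B: Does the group on C3 move the barrier, then? How high is the climb?

A: Barriers are counted from the reactant at its lowest located minimum; unless something else is named they are given in electronic energy, in the gas phase, at ωB97M-V/def2-TZVP//B3LYP-D3(BJ)/def2-SVP. Each member's transition state is a boat; the chair paths are not compared here. For the methylcarbamoyl and propanoyl pair, the barrier in electronic energy above the reactant at its lowest located minimum at ωB97M-V/def2-TZVP//B3LYP-D3(BJ)/def2-SVP in the gas phase for the methylcarbamoyl member, 26.9 kcal/mol, and that for the propanoyl member, 26.0 kcal/mol, are about the same.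

B: And the two groups that join C3 through a carbon outside any carbonyl?

A: For that pair, the barrier in electronic energy above the reactant at its lowest located minimum at ωB97M-V/def2-TZVP//B3LYP-D3(BJ)/def2-SVP in the gas phase for the cyclopropyl member, 24.9 kcal/mol, and that for the difluoromethyl member, 25.9 kcal/mol, are about the same.

B: The acetyl member is still open.

A: The calculation finds a 26.1 kcal/mol barrier in electronic energy above the reactant at its lowest located minimum at ωB97M-V/def2-TZVP//B3LYP-D3(BJ)/def2-SVP in the gas phase for the acetyl member. Over all five, the spread comes out as a range of 2.0 kcal/mol between the lowest and the highest value of the barrier in electronic energy above the reactant at its lowest located minimum at ωB97M-V/def2-TZVP//B3LYP-D3(BJ)/def2-SVP in the gas phase in the series.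

B: Now the bonds. Where on the path does the saddle point stand?

A: Bond orders are Wiberg bond orders in the IAO basis, at B3LYP-D3(BJ)/def2-SVP. With that measure, the transition state is early in all five members.

B: How evenly do the two bonds change from member to member?

A: In rising order of the synchronicity at the transition state: the acetyl member, 0.49, and the propanoyl member, 0.50, and the cyclopropyl member, 0.53, and the methylcarbamoyl member, 0.53, about the same; the difluoromethyl member, 0.65.

B: Take the difluoromethyl member. Which has come further there, C5-C6 or O4-C3?

A: At the transition state of the difluoromethyl member, O4-C3 is further along than C5-C6. C5-C6 has covered 23% of the way to its product bond order at the transition state of the difluoromethyl member, and O4-C3 has covered 48% of the way to its product bond order. The optimised structure has C5-C6 at 2.56 Å.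

B: And the acetyl member, with its carbonyl carbon on C3?

A: At the transition state of the acetyl member, O4-C3 is further along than C5-C6. C5-C6 has covered 16% of the way to its product bond order at the transition state of the acetyl member, and O4-C3 has covered 49% of the way to its product bond order. The saddle point there has C5-C6 at 2.75 Å.

B: What does the cyclopropyl member look like on the same two bonds?

A: At the transition state of the cyclopropyl member, C5-C6 is less advanced than O4-C3. C5-C6 has covered 18% of the way to its product bond order at the transition state of the cyclopropyl member, and O4-C3 has covered 52% of the way to its product bond order.

B: What is the distance across the forming bond in the remaining members?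

A: The structures give C5-C6 at 2.68 Å, C5-C6 at 2.72 Å at the transition state of the methylcarbamoyl member and C5-C6 at 2.75 Å at the transition state of the propanoyl member.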